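`C[C@@H:4]1[C:3](=O)[CH:2]=[C:7]1c1cccnc1>>C/[CH:4]=[C:7](/c1cccnc1)[CH:2]=[C:3]=O`

`C[C@@H:4]1[C:3](=O)[CH:2]=[C:7]1c1c(F)c(F)c(F)c(F)c1F>>C/[CH:4]=[C:7](/c1c(F)c(F)c(F)c(F)c1F)[CH:2]=[C:3]=O`

The two reactions drawn here belong to one class: read from left to right, each is an electrocyclic ring opening of a cyclobutenone to a vinylketene.

The single change between the two structures is the group on C7: a 3-pyridyl ring in the 3-pyridyl member, a pentafluorophenyl ring in the pentafluorophenyl member. The 3-pyridyl group is a six-membered ring with one nitrogen, joined to C7 through a carbon that has one ring carbon between it and that nitrogen. The pentafluorophenyl group is a six-membered carbon ring, joined to C7 through one carbon, with fluorine on each of the other five. Each reactant is a four-membered ring ketone with one double bond in the ring. Going round that ring, C3 carries the carbonyl oxygen, C2 carries one hydrogen and is double-bonded to C7, and C4 carries a methyl group and one hydrogen and is bonded to C3. In both reactions C3-C4 breaks, C7-C4 rises to a double bond, C2-C7 drops to a single bond and C3-C2 rises to a double bond. The changed group sits on C7, the neighbour of C4, and C7 itself is neither end of the bond that breaks. Each product is an open chain: C4, with its methyl group, is double-bonded to C7; C7 bears the changed group and is single-bonded to C2; and C2 is double-bonded to C3, which keeps its oxygen as the ketene end.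

At 1.0 kcal/mol or less a gap counts as too close to call; both media are asked on one set of geometries, optimised in the gas phase; the two barriers have one kind of zero: the reactant at its lowest located minimum; every barrier below is an electronic energy at B3LYP-D3(BJ)/def2-SVP.

In the gas phase the barrier is 28.4 kcal/mol for the 3-pyridyl member and 30.7 kcal/mol for the pentafluorophenyl member, a gap of 2.3 kcal/mol with the 3-pyridyl member as the lower.

For the 3-pyridyl member the barrier in a conductor-like polarizable continuum model of acetonitrile is 30.5 kcal/mol, for the pentafluorophenyl member it is 32.5 kcal/mol; the gap is 2.0 kcal/mol, and the lower barrier is the 3-pyridyl member's.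

With the change of medium the 3-pyridyl member's barrier moves by +2.1 kcal/mol and the pentafluorophenyl member's by +1.8 kcal/mol; the gap between the two, counted as the pentafluorophenyl member's barrier less the 3-pyridyl member's, changes from +2.3 kcal/mol to +2.0 kcal/mol, by 0.3 kcal/mol.

Taking the counted pairs of the class together, 350 pairs of 307 reactions, by size, the median move is 1.4 kcal/mol for a barrier and 0.4 kcal/mol for a gap, and eight gaps of ten move by 0.7 kcal/mol or less; of the 237 pairs whose gap is called in the gas phase, the order is kept in the conductor-like model of acetonitrile by 213, turned round by none and too close to call for 24; this pair is one of those counted.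

For a further pair of this class, what the gap is in the gas phase serves as the estimate in the conductor-like model of acetonitrile, and 0.7 kcal/mol is what eight of ten keep within; the barriers themselves move at least twice as far: 1.4 kcal/mol in the median against 0.4 kcal/mol; none of these numbers says how accurate the continuum model is.

The gap of this pair moves by 0.3 kcal/mol, which lies within the 0.7 kcal/mol of eight in ten; the pair's order holds: the 3-pyridyl member has the lower barrier in the gas phase and in the conductor-like model of acetonitrile.

How often such an estimate holds was counted on some computed cases of the class; for further cases it may hold less often.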